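Take `COC(=O)[C:6]1=[CH:1][C@H:9]2C[C@@](C)(SC)[C@@H:8]1[O:2][C:4]2=O`, the methylthio member. C6 carries the ester group and is double-bonded to C1. C8 is bonded to C6 and to O2. O2 is bonded to the carbonyl carbon C4, and C4 is bonded to C9. The quaternary carbon beside C8 bears a methyl group and the methylthio group. The trifluoromethyl member has a trifluoromethyl group at that position, and nothing else differs. The varied group therefore sits on no reacting atom: it stands next to C8.

The reaction as drawn is `COC(=O)[C:6]1=[CH:1][C@H:9]2C[C@@](C)(SC)[C@@H:8]1[O:2][C:4]2=O>>COC(=O)[C:6]1=[CH:8][C@](C)(SC)C[CH:9]=[CH:1]1.O=[C:4]=[O:2]`. C9-C4 and C8-O2 break, and carbon dioxide leaves. C9-C1, C6-C8 and C4-O2 rise to double bonds, while C1-C6 drops to a single bond.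

What should the varied group do to the barrier? The forecaster reasoned that C8 would develop partial positive character as O2 left. It reasoned that a methylthio group would donate into that electron-poor C8 through its sulfur lone pairs. It reasoned that a trifluoromethyl group would pull density out of the framework and make loss of the oxygen from C8 costlier. It expected the methylthio member to have the lower barrier and guessed a figure for the gap.

Barriers are counted from the reactant at its lowest located minimum; unless something else is named they are given in electronic energy, in the gas phase, at ωB97M-V/def2-TZVP//B3LYP-D3(BJ)/def2-SVP. On the direction of the effect, the blind forecast that the methylthio member would have the lower barrier holds: the barrier in electronic energy above the reactant at its lowest located minimum at ωB97M-V/def2-TZVP//B3LYP-D3(BJ)/def2-SVP in the gas phase for the methylthio member, 37.6 kcal/mol, is lower than that for the trifluoromethyl member, 39.5 kcal/mol. The blind forecast of 2.0 kcal/mol for the gap by which the methylthio member would lie below the other, both barriers taken in electronic energy above the reactant at its lowest located minimum at ωB97M-V/def2-TZVP//B3LYP-D3(BJ)/def2-SVP in the gas phase, came out 0.1 kcal/mol too large, which counts as a hit. In the calculation, the barrier in electronic energy above the reactant at its lowest located minimum at ωB97M-V/def2-TZVP//B3LYP-D3(BJ)/def2-SVP in the gas phase of the methylthio member lies 1.9 kcal/mol below that of the trifluoromethyl member.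

What do the two transition states look like? The varied group stands next to C8, and the bond to ask about now is C8-O2. C8-O2 at the transition state of the trifluoromethyl member, 2.15 Å, is shorter than that bond at the transition state of the methylthio member, 2.19 Å. At the other breaking bond, C9-C4 at the transition state of the trifluoromethyl member, 1.82 Å, is longer than that bond at the transition state of the methylthio member, 1.77 Å.

How far has each bond changed? Bond orders are Wiberg bond orders in the IAO basis, at B3LYP-D3(BJ)/def2-SVP. C8-O2 is further along than C9-C4 at the transition state of the methylthio member, and C8-O2 is further along than C9-C4 at the transition state of the trifluoromethyl member. For the two breaking bonds as a pair, the mean share of their change in bond order that the two breaking bonds have made at the transition state of the trifluoromethyl member, 55%, and that at the transition state of the methylthio member, 53%, are about the same.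

How evenly do they change? Here the synchronicity at the transition state of the trifluoromethyl member, 0.74, is larger than that at the transition state of the methylthio member, 0.66. On the position along the path, the transition state is central in both members.

Where does the step end? The reaction energy in electronic energy between the separate, relaxed molecules of the two sides at ωB97M-V/def2-TZVP//B3LYP-D3(BJ)/def2-SVP in the gas phase for the methylthio member, -2.1 kcal/mol, is higher than that for the trifluoromethyl member, -3.5 kcal/mol.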